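`C/[CH:6]=[N+:7](/C)[O-:1].C/[CH:9]=[CH:8]/C1OCCO1`

At the saddle point the reacting atoms form a ring of five: O1, N7, C6, C8 and C9, with the labels as in `C/[CH:6]=[N+:7](/C)[O-:1].C/[CH:9]=[CH:8]/C1OCCO1>>C[C@H:6]1[N:7](C)[O:1][C@@H:9](C)[C@@H:8]1C1OCCO1`. The step drawn here, read from left to right, is a 1,3-dipolar cycloaddition of a nitrone to an alkene.

Note to self, reading the left side atom by atom. In the nitrone, C6 carries a methyl group and a double bond to N7, N7 carries the other methyl group and a positive formal charge, and O1 bears the negative formal charge. In the alkene, C9 carries a methyl group, and C8 carries the ring with two oxygens, attached through the carbon that sits between those oxygens. Now the right side. Two bonds form, C6-C8 and O1-C9. C6-N7 drops to a single bond, and C8-C9 drops to a single bond too. As drawn, C6, C8 and C9 are all stereocentres in the product. The saddle point is exo, with the methyl group on the alkene as the reference group.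

Where the structures come from matters for everything below. The saddle point and the minima on both sides were optimised at B3LYP-D3(BJ)/def2-SVP, and each of the other two levels is a single point on those structures.

Open questions for later me: which way does each of the other two levels shift the barrier, and by how much? What barrier stands at each level? What reaction energy goes with each?

What follows is electronic energy at B3LYP-D3(BJ)/def2-SVP in the gas phase, with each barrier counted from the separated molecules, wherever nothing else is named.

Shifts come before barriers in these notes. Take M06-2X/def2-TZVP to begin with: set against B3LYP-D3(BJ)/def2-SVP, M06-2X/def2-TZVP//B3LYP-D3(BJ)/def2-SVP raises the barrier, counted from the separated molecules, by 6.8 kcal/mol; both barriers are in electronic energy in the gas phase. Next is ωB97X-D/def2-SVP: set against B3LYP-D3(BJ)/def2-SVP, ωB97X-D/def2-SVP//B3LYP-D3(BJ)/def2-SVP raises the barrier, counted from the separated molecules, by 2.4 kcal/mol; both barriers are in electronic energy in the gas phase.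

Now the barriers themselves. One set of structures, the saddle point and the minima on both sides as optimised at B3LYP-D3(BJ)/def2-SVP, gives a barrier in electronic energy above the separated molecules in the gas phase of 6.6 kcal/mol at B3LYP-D3(BJ)/def2-SVP, 13.4 kcal/mol at M06-2X/def2-TZVP and 9.0 kcal/mol at ωB97X-D/def2-SVP.

Last question, the two molecules on the left against the product on the right. The calculation has a -32.2 kcal/mol reaction energy between the separate, relaxed molecules of the two sides, in electronic energy at B3LYP-D3(BJ)/def2-SVP in the gas phase. Next in the notes comes a -33.1 kcal/mol reaction energy between the separate, relaxed molecules of the two sides, in electronic energy at M06-2X/def2-TZVP//B3LYP-D3(BJ)/def2-SVP in the gas phase. The remaining entry is a -39.0 kcal/mol reaction energy between the separate, relaxed molecules of the two sides, in electronic energy at ωB97X-D/def2-SVP//B3LYP-D3(BJ)/def2-SVP in the gas phase.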